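`[CH:5]#[N+:1][NH-:9].CCC(=O)/[CH:7]=[CH:8]\C`

Look at the ring of five atoms in which the bonds change: C5, N1 and N9 from one molecule, C7 and C8 from the other. Here is the reaction as drawn, and take your time over it: `[CH:5]#[N+:1][NH-:9].CCC(=O)/[CH:7]=[CH:8]\C>>CCC(=O)[C@H:7]1[CH:5]=[N:1][NH:9][C@H:8]1C`. The step drawn here, read from left to right, is a 1,3-dipolar cycloaddition of a nitrile imine to an alkene.

What do you see on the left? In `[CH:5]#[N+:1][NH-:9]`, C5 carries one hydrogen and a triple bond to N1, N1 has the positive formal charge, and N9, with its hydrogen, has the negative one. In `CCC(=O)/[CH:7]=[CH:8]\C`, C7 and C8 share a double bond; C7 bears the carbonyl group, with an ethyl group beyond it, and C8 bears a methyl group. And on the right? In `CCC(=O)[C@H:7]1[CH:5]=[N:1][NH:9][C@H:8]1C`, C5 is joined to C7 and N9 to C8, and that closes the ring.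

What must happen to the bonds, then? Two bonds form, C5-C7 and N9-C8. C7-C8 drops to a single bond. C5-N1 stands as a triple bond on the left and as a double bond on the right, and N1 stays bonded to N9 on both sides of the arrow. The transition state is s-cis: the carbonyl group on C7 has its oxygen on the same side of its bond to C7 as the double bond C7-C8. The path has a single stage.

Now we walk the path from the reactant end, and you need the terms we use. Here the level is B3LYP-D3(BJ)/def2-SVP in the gas phase, energies are told in electronic energy and a barrier is measured from the complex of the two partners, save where something else is named. Also, by bond order is meant the Wiberg bond order in the IAO basis.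

Keep your eye on C5-C7 and N9-C8: the point at 25% of the stretch of the path in which the bonds change has an electronic energy at B3LYP-D3(BJ)/def2-SVP in the gas phase of 10.6 kcal/mol above the complex of the two partners, with 2.54 Å for C5-C7 (bond order 0.12), 2.40 Å for N9-C8 (0.17).

Where does the transition state lie? 36% of the stretch of the path in which the bonds change lies before the transition state. How far have the forming bonds come there, by bond order? The two forming bonds have made 25% of their change in bond order at the transition state, on average: by that measure (under 40% early, over 60% late) it is early; where it lies on the way, in per cent of the stretch, is another measure. How high is that saddle point? The calculation gives a barrier of 11.7 kcal/mol above the complex of the two partners, in electronic energy at B3LYP-D3(BJ)/def2-SVP in the gas phase, and beside it stands a barrier of 12.5 kcal/mol above the complex of the two partners, in electronic energy at ωB97M-V/def2-TZVP//B3LYP-D3(BJ)/def2-SVP in the gas phase.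

Stay with C5 and C7, and with N9 and C8: the point at 50% of the stretch of the path in which the bonds change has an electronic energy at B3LYP-D3(BJ)/def2-SVP in the gas phase of 9.2 kcal/mol above the complex of the two partners, with 2.23 Å for C5-C7 (bond order 0.40), 2.12 Å for N9-C8 (0.45). At 50% of that stretch the path is not yet at its end: the energy there lies 58.9 kcal/mol above the minimum at the product end of the path. Overall the step has a reaction energy that comes to -49.7 kcal/mol between the minima at the two ends of the path, in electronic energy at B3LYP-D3(BJ)/def2-SVP in the gas phase.

And do C5-C7 and N9-C8 change together or one after the other? Along the path N9-C8 and C5-C7 change together. This step's reaction energy is better taken from ωB97M-V/def2-TZVP, which on the same geometries gives -59.1 kcal/mol.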